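`c1cc([C@H:9]2[CH:2]=[CH:5][CH2:7][N:6]=[N:3]2)co1>>c1cc(/[CH:9]=[CH:2]/[CH:5]=[CH2:7])co1.[N:3]#[N:6]`

`Clc1ccc([C@@H:9]2[CH:2]=[CH:5][CH2:7][N:6]=[N:3]2)cc1>>Clc1ccc(/[CH:9]=[CH:2]/[CH:5]=[CH2:7])cc1.[N:6]#[N:3]`

One class holds both reactions shown: taken from left to right as drawn, either one is a retro-Diels-Alder loss of dinitrogen from a 3,6-dihydropyridazine to a diene.

The single change between the two structures is the group on C9: the 3-furyl member carries a 3-furyl group there, the 4-chlorophenyl member a 4-chlorophenyl group. On the left-hand side of each reaction stands one molecule with a six-membered ring. The ring runs from C9 through C2, C5, C7, N6 and N3 back to C9, with double bonds at C2-C5 and N6-N3. On the right-hand side stand two molecules: dinitrogen, made of N3 and N6, and an open-chain diene, with C9, C2, C5 and C7 in a row and C7 as its methylene end. In both members, C9-N3 and C7-N6 break and the ring is gone. C9-C2 rises to a double bond, C5-C7 rises to a double bond, C2-C5 drops to a single bond, and N6-N3 rises to a triple bond. The changed group sits directly on C9, an atom whose bonds change, on each side: C9 is the ring carbon bonded to N3 and C2 on the left-hand side and the end of the diene chain on the right-hand side. In the 4-chlorophenyl member the chlorine stands further off, on the benzene ring carbon opposite the one bonded to C9. In the 3-furyl member the ring oxygen stands one atom away from the ring carbon bonded to C9.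

Reactants and products keep the structures optimised at B3LYP-D3(BJ)/def2-SVP, at whichever level their energy is computed; for both members the reaction energy is taken between the separate, relaxed molecules of the two sides, right-hand side less left-hand side; reaction energies are ranked with their signs, the more negative being the lower, and not ranked at 1.0 kcal/mol or less apart; what is compared throughout is the electronic reaction energy in the gas phase. At B3LYP-D3(BJ)/def2-SVP, -39.1 kcal/mol is computed as the reaction energy of the 3-furyl member, -37.9 kcal/mol as that of the 4-chlorophenyl member: a difference of 1.2 kcal/mol, and the 3-furyl member lies lower. The 3-furyl member's reaction energy at ωB97M-V/def2-TZVP amounts to -42.2 kcal/mol, the 4-chlorophenyl member's to -40.9 kcal/mol; the two differ by 1.3 kcal/mol, with the 3-furyl member the lower. The 4-chlorophenyl member's reaction energy less the 3-furyl member's equals the energy of an exchange on paper, in which the 4-chlorophenyl member's reaction runs forwards and the 3-furyl member's backwards. Putting ωB97M-V/def2-TZVP in place of B3LYP-D3(BJ)/def2-SVP shifts the 3-furyl member's reaction energy by -3.1 kcal/mol and the 4-chlorophenyl member's by -3.0 kcal/mol; the difference reads +1.2 kcal/mol at B3LYP-D3(BJ)/def2-SVP and +1.3 kcal/mol at ωB97M-V/def2-TZVP and so changes by 0.1 kcal/mol. The count for this class covers 315 pairs built from 253 reactions: by size, reaction energies shift by 4.5 kcal/mol in the median and differences change by 0.5 kcal/mol; eight in ten differences change by no more than 1.2 kcal/mol; a lower member is named at B3LYP-D3(BJ)/def2-SVP in 240 pairs; at ωB97M-V/def2-TZVP that member stays lower in 201, gives way in none, and the call is too close in 39; this pair was itself counted for the class. On a further pair from this class, the difference at B3LYP-D3(BJ)/def2-SVP is kept as the estimate at ωB97M-V/def2-TZVP, with 1.2 kcal/mol either way covering eight cases out of ten; of the 240 ranked pairs the ranking survives in 201; single reaction energies are shifted at least twice as much, 4.5 kcal/mol against 0.5 kcal/mol in the median; the accuracy of either level is not what these counts test. The rule, applied to this pair, misses by 0.1 kcal/mol, within the 1.2 kcal/mol allowed; and the 3-furyl member keeps the lower reaction energy from B3LYP-D3(BJ)/def2-SVP to ωB97M-V/def2-TZVP.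

How often such an estimate holds was counted on some computed cases of the class; for further cases it may hold less often.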